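Start with what the drawing alone can tell. One molecule is `CC[C:7]#[N+:9][CH2-:5]`: an ethyl group sits on C7, C7 is triply bonded to N9, N9 carries a formal positive charge, and the methylene end C5 next to it carries a formal negative charge. The other is `C[C:4]#[C:1]c1cccnc1`: a methyl group sits on C4, a pyridine ring sits on C1, and C4 and C1 share a triple bond. What has to be known next is which end meets which. Two pairings are possible. In the pairing of path 1, `CC[C:7]#[N+:9][CH2-:5].C[C:4]#[C:1]c1cccnc1>>CC[C:7]1=[N:9][CH2:5][C:1](c2cccnc2)=[C:4]1C`, C7-C4 forms and C5-C1 forms, and the product `CC[C:7]1=[N:9][CH2:5][C:1](c2cccnc2)=[C:4]1C` carries the pyridine ring on the carbon joined to the methylene carbon C5. In the pairing of path 2, `CC[C:7]#[N+:9][CH2-:5].C[C:4]#[C:1]c1cccnc1>>CC[C:7]1=[N:9][CH2:5][C:4](C)=[C:1]1c1cccnc1`, C7-C1 forms and C5-C4 forms, and the product `CC[C:7]1=[N:9][CH2:5][C:4](C)=[C:1]1c1cccnc1` carries the pyridine ring on the carbon joined to C7, with the methyl group on the carbon joined to C5. Each product is drawn with a five-membered ring.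

Can the structures alone say which pairing has the lower barrier? The forecaster reasoned that C5 would be the nucleophilic end and C7 the electrophilic end, probably mistakenly, since in a simple nitrile ylide the nucleophilic end is usually the nitrile carbon, here C7. It reasoned that the pyridine ring would spread out the lobe on C1, and that the larger lobe of the empty orbital would then sit on C4. On those premises, the forecaster expected that the best orbital match would pair C5 with C4 and C7 with C1. It argued, mistakenly, that path 2 would also let the pyridine ring conjugate with the new carbon-nitrogen double bond: in that product the two are only cross-conjugated, and it is path 1 that conjugates them through the carbon-carbon double bond. Path 1 should work against the forecaster's assumed polarization at both ends. The forecaster expected that path 2 would have the lower barrier.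

For the heights of the two barriers, energies are given in electronic energy at ωB97M-V/def2-TZVP//B3LYP-D3(BJ)/def2-SVP in the gas phase and a barrier is counted from the separated molecules, unless something else is named. The blind forecast that path 2 would have the lower barrier does not hold: the barrier in electronic energy above the separated molecules at ωB97M-V/def2-TZVP//B3LYP-D3(BJ)/def2-SVP in the gas phase on path 1, 9.1 kcal/mol, and that on path 2, 8.9 kcal/mol, are about the same.

The next thing to ask is what the two transition states look like. C5-C1 at the transition state of path 1, 2.61 Å, is longer than C7-C4, 2.34 Å. Path 2 has its own pair of distances: C7-C1 at the transition state of path 2, 2.48 Å, and C5-C4, 2.46 Å, are about the same. A length is one measure of a forming bond. The bond orders are of Wiberg's kind, in the IAO basis, at B3LYP-D3(BJ)/def2-SVP. How far has each new bond come on path 1? C7-C4 has covered 22% of the way to its product bond order at the transition state of path 1, and C5-C1 has covered 16% of the way to its product bond order. And on path 2? C7-C1 has covered 15% of the way to its product bond order at the transition state of path 2, and C5-C4 has covered 21% of the way to its product bond order. Where does that put the saddle points on the way from reactants to products? The transition state is early in both paths.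

Now back to the barriers: what can the difference between them carry? The barrier in electronic energy above the separated molecules at ωB97M-V/def2-TZVP//B3LYP-D3(BJ)/def2-SVP in the gas phase of path 2 and that of path 1 lie 0.2 kcal/mol apart, which counts as about the same. Path 2 and path 1 lie too close to name a winner. Do the two products differ in energy any more clearly? The reaction energy in electronic energy between the separate, relaxed molecules of the two sides at ωB97M-V/def2-TZVP//B3LYP-D3(BJ)/def2-SVP in the gas phase on path 1, -95.0 kcal/mol, and that on path 2, -94.8 kcal/mol, are about the same. One check is left: what do the barriers look like at the level used for the geometries? The barrier in electronic energy above the separated molecules at B3LYP-D3(BJ)/def2-SVP in the gas phase on path 1, 5.8 kcal/mol, and that on path 2, 5.8 kcal/mol, are about the same.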